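In `CO[C:3](=[CH2:4])/[CH:5]=[CH:1]/COC/[CH:7]=[CH:8]/C(F)(F)F>>CO[C:3]1=[CH:5][C@@H:1]2COC[C@@H:7]2[C@@H:8](C(F)(F)F)[CH2:4]1`, a methoxy group sits on C3 and a trifluoromethyl group sits on C8. As drawn, from left to right, this step is an intramolecular Diels-Alder reaction. The reactant is one open chain in which C4-C3 and C5-C1 are the double bonds of a conjugated diene, linked through the single bond C3-C5, while C8-C7 is the double bond of the alkene partner. C4 is the methylene end of the diene. C1, the other end of the diene, bears one hydrogen and the tether. That tether runs from C1 through a methylene group, an ether oxygen and a further methylene group to C7. C5, C7 and C8 each bear one hydrogen. Both C5-C1 and C8-C7 are drawn trans. On the product side, the new bond C4-C8 joins the methylene end of the diene to the carbon that bears the trifluoromethyl group, and the new bond C1-C7 joins the other end of the diene to the carbon that bears the tether. C4-C3, C5-C1 and C8-C7 each drop to a single bond, and C3-C5 rises to a double bond. The product is bicyclic: a six-membered carbocycle is fused to a five-membered ring that holds the ether oxygen. The carbocycle runs through C3, C5, C1, C7, C8 and C4, and the shared bond is C1-C7. C1, C7 and C8 are drawn as stereocentres. One set of geometries, optimised at B3LYP-D3(BJ)/def2-SVP, serves both levels; reaction energies are differences between the reactant and the product, each at its lowest located minimum; the comparison is of electronic energies in the gas phase. This step's reaction energy is -32.5 kcal/mol at B3LYP/def2-SVP and -38.0 kcal/mol at B3LYP-D3(BJ)/def2-SVP; the shift is -5.5 kcal/mol. In this class, with 360 steps counted, the same change of level shifts the reaction energy by -5.7 kcal/mol in the median, by -7.7 kcal/mol to -2.5 kcal/mol in eight of ten; among those counted, this step lies inside that span. On a further step of the class, the estimate of the reaction energy at B3LYP-D3(BJ)/def2-SVP is the value at B3LYP/def2-SVP less 5.7 kcal/mol, give or take 3.2 kcal/mol, as far as that span reaches from the median; the margin is on the shift between the two levels alone, not on how accurate either level is. Worked on this step, -32.5 kcal/mol less 5.7 kcal/mol makes -38.2 kcal/mol, where B3LYP-D3(BJ)/def2-SVP gives -38.0 kcal/mol, a gap of 0.2 kcal/mol, inside the margin.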